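Look first at what sits on the reacting atoms in `[H]/N=[CH:3]/[O:8]/[C:5](NO)=[CH:6]/C>>[H]/N=[CH:3]/[CH:6](C)[C:5](NO)=[O:8]`. The steps classed with this one are steps that start from one molecule, taken from a public data set and computed anew; they share one pattern of bonds with it: a carbon-carbon bond forms, a carbon-oxygen bond breaks, a carbon-oxygen single bond becomes a double bond and a carbon-carbon double bond becomes a single bond. For the class it counts which bonds change and which of them share an atom, nothing else in the molecule; no member has more than 10 non-hydrogen atoms.

C3 is a carbon with one hydrogen, double-bonded to a nitrogen that carries a hydrogen of its own, and single-bonded to O8. Between C3 and C5 lies O8, the only link joining the two halves of the starting molecule, which is an open chain. C5 holds the hydroxyamino group, a nitrogen with one hydrogen and a hydroxyl on it, and is double-bonded to C6. C6 carries a methyl group and one hydrogen. In the step, C3-O8 breaks and C6-C3 forms, C5-O8 rises to a double bond and C6-C5 drops to a single bond. At the saddle point the reacting atoms C3, O8, C5 and C6 form a ring of four atoms. In the product, C6 bears C3, C5, the methyl group and one hydrogen; C5 is a carbonyl carbon with O8 and the hydroxyamino group on it; C3 bears C6, its hydrogen and the imine nitrogen.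

The geometries come from B3LYP-D3(BJ)/def2-SVP; the barriers, electronic energies in the gas phase, count from the minimum at the reactant end of the path. This step's barrier is 49.4 kcal/mol at M06-2X/def2-TZVP and 47.4 kcal/mol at ωB97M-V/def2-TZVP: it moves by -2.0 kcal/mol. In its class, 82 steps computed alike, the same change comes to -3.0 kcal/mol in the median and to between -3.8 kcal/mol and -1.1 kcal/mol in eight of ten: this step lies inside that span. The barrier at ωB97M-V/def2-TZVP of a next step computed alike is estimated by its barrier at M06-2X/def2-TZVP with the class's median added, give or take 1.9 kcal/mol: it held in eight of ten or more of these steps. Taken as it is, this step's barrier at M06-2X/def2-TZVP misses the one at ωB97M-V/def2-TZVP by 2.0 kcal/mol; adding the median gives 46.4 kcal/mol and leaves 1.0 kcal/mol: within the allowance. The 82 steps counted include this step.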